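`C[C:7]([CH-:9][N+:4](c1cccnc1)=[CH2:8])=[C:5](C)[CH3:6]>>C/[C:7](=[CH:9]/[N:4](c1cccnc1)[CH3:8])[C:5](C)=[CH2:6]`

`CC(C)[N+:4](=[CH2:8])[CH-:9][C:7](C)=[C:5](C)[CH3:6]>>CC(C)[N:4]([CH3:8])/[CH:9]=[C:7](/C)[C:5](C)=[CH2:6]`

As drawn, from left to right, either reaction is a [1,6] shift of hydrogen from a methyl group, cis to the dipole on the far carbon of the vinyl group, to the methylene end of a vinyl azomethine ylide, giving an N-methyl-1-aminodiene.

The two structures differ at a single place: the 3-pyridyl member has a 3-pyridyl group on N4, a six-membered ring that holds one ring nitrogen and is joined through a ring carbon, and the isopropyl member has an isopropyl group there, joined through its central carbon. In each reactant N4 carries the positive formal charge and a double bond to the methylene carbon C8, and C9, also bonded to N4, carries the negative formal charge. C9 is joined to C7, which bears a methyl group and a double bond to C5; C5 bears two methyl groups, one of them C6. In both members H6-C8 forms and H6-C6 breaks. C6-C5 rises to a double bond, C7-C9 rises to a double bond, C5-C7 drops to a single bond and N4-C8 drops to a single bond. The changed group stands on N4, next to C8, the carbon that gains H6. The group's own bond to N4 is drawn alike on both sides of the reaction. Each product is an uncharged amine: N4 bears the changed group, a methyl group built on C8, and C9 as the end of a diene that runs C9, C7, C5, C6.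

The geometries come from B3LYP-D3(BJ)/def2-SVP for both kinds of energy, the harmonic frequencies from the same level; every barrier below is computed at B3LYP-D3(BJ)/def2-SVP in the gas phase; no lower barrier is named where the two lie within 1.0 kcal/mol; either member's barrier starts from the reactant at its lowest located minimum; the zero-point-corrected energy is the electronic energy plus the zero-point energy of the harmonic vibrations. The 3-pyridyl member comes to a barrier of 2.3 kcal/mol in electronic energy, the isopropyl member to one of 3.4 kcal/mol; between the two lies a gap of 1.1 kcal/mol, the 3-pyridyl member being the lower. The barriers in the zero-point-corrected energy are 0.9 kcal/mol for the 3-pyridyl member and 1.7 kcal/mol for the isopropyl member; at 0.8 kcal/mol apart the two are too close to call. From electronic energy to the zero-point-corrected energy the 3-pyridyl member's barrier moves by -1.4 kcal/mol and the isopropyl member's by -1.7 kcal/mol; the isopropyl member's barrier less the 3-pyridyl member's makes a gap of +1.1 kcal/mol before the change and of +0.8 kcal/mol after, a move of 0.3 kcal/mol. With 80 pairs of 81 reactions of this class counted, a gap moves by 0.2 kcal/mol in the median where a barrier moves by 1.5 kcal/mol (sizes alone), and by 0.4 kcal/mol or less in eight pairs of ten; 42 of the pairs have a gap that is called in electronic energy: in the zero-point-corrected energy the order is kept in 34 of these, turned round in none and too close to call in 8; the class's count takes in this pair too. With a further pair of the class in view, what the gap is in electronic energy serves as the estimate in the zero-point-corrected energy, and eight of ten stay within 0.4 kcal/mol of that; against a gap's 0.2 kcal/mol, a barrier's own median move is 1.5 kcal/mol: twice as much or more; these numbers leave aside how near the harmonic treatment comes to the truth. This pair's own move of the gap, 0.3 kcal/mol, lies within the 0.4 kcal/mol that covers eight cases of ten; the order of the two is called in electronic energy and too close to call in the zero-point-corrected energy.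

How often such an estimate holds was counted on some computed cases of the class; for further cases it may hold less often.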